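Which bonds are made and broken in the step `CS[C:8](=[S:2])[O:7][CH2:9][CH2:4]c1ccc(Br)cc1>>CS[C:8]([SH:2])=[O:7].Brc1ccc([CH:4]=[CH2:9])cc1`, and what molecules stand on its two sides?

The step drawn here, read from left to right, is a Chugaev elimination.

H4-S2 has to form, while H4-C4 and C9-O7 have to break. The reactant, `CS[C:8](=[S:2])[O:7][CH2:9][CH2:4]c1ccc(Br)cc1`, is a xanthate ester. Its C8 carries a methylthio group, the thione sulfur S2 and the ester oxygen O7. O7 is bonded to the methylene carbon C9, and C9 is bonded to C4, a second methylene carbon that bears H4 and a para-bromophenyl ring. H4 passes from C4 to S2, and O7 leaves C9. C4-C9 rises to a double bond, O7-C8 rises to a double bond, and C8-S2 drops to a single bond. At the transition state, the reacting atoms H4, S2, C8, O7, C9 and C4 form a ring of six atoms. One reactant molecule gives two product molecules. The first is `CS[C:8](=[O:7])[SH:2]`, in which C8 carries the methylthio group, a doubly bonded O7 and a thiol group made up of S2 and the former H4. The second is `[CH2:9]=[CH:4]c1ccc(Br)cc1`, para-bromostyrene, whose vinyl group consists of C4 and C9, with the aryl ring on C4.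

The energies are electronic, in the gas phase; the two levels differ in how the energy is computed, not in the structures: the geometries are those of B3LYP-D3(BJ)/def2-SVP; reaction energies are differences between the separate, relaxed molecules of the two sides. This step's reaction energy is 6.6 kcal/mol at B3LYP/def2-SVP and 12.0 kcal/mol at B3LYP-D3(BJ)/def2-SVP; the shift is +5.4 kcal/mol. Over 224 counted steps of this class, the shift has a median of +7.8 kcal/mol, eight of ten from +5.5 kcal/mol to +10.0 kcal/mol; among those counted, this step lies under that span. With a further step of this class in hand, add 7.8 kcal/mol to its reaction energy at B3LYP/def2-SVP to estimate the one at B3LYP-D3(BJ)/def2-SVP, give or take 2.3 kcal/mol (how far that span reaches from its median); what the margin covers is the shift's spread among the counted steps, not the error of either level. This step by the rule: 6.6 kcal/mol plus 7.8 kcal/mol comes to 14.4 kcal/mol, where B3LYP-D3(BJ)/def2-SVP gives 12.0 kcal/mol, 2.4 kcal/mol away, outside the margin; if the 7.8 kcal/mol is left out, the gap comes to 5.4 kcal/mol.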